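`[H]/[N:2]=[C:7]1\CC1C.N[CH:8]=O>>CC1C[CH:7]1[NH:2][C:8](N)=O`

As drawn, a formamide and a methyl-substituted cyclopropane ring bearing an exocyclic imine combine to a urea on a cyclopropyl carbon. C7-H8 forms, N2-C8 forms and C8-H8 breaks. C7-N2 drops to a single bond.

By name, partner A is `N[CH:8]=O`, which bears C8 and H8, and partner B is `[H]/[N:2]=[C:7]1\CC1C`, which bears N2 and C7. In the calculation, where the path begins, the two partners lie side by side in one complex.

In the order reactant end of the path, transition state, product end, the bonds that change have these Wiberg orders (IAO basis, at B3LYP-D3(BJ)/def2-SVP): C7-H8 0.00, 0.36, 0.93; N2-C8 0.00, 0.39, 1.11; C8-H8 0.90, 0.44, 0.00; C7-N2 1.96, 1.27, 1.01.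

C8-H8 is the formyl carbon-hydrogen bond of the amide, and N2-C8 joins the imine nitrogen to the carbonyl carbon; among the bonds that form or break the one furthest along at the transition state is C8-H8, which breaks, at 51% of its change in bond order; the one least far along is N2-C8, which forms, at 35%.

In e, and once more in the order reactant end of the path, transition state, product end, the named atoms bear these IAO charges, at B3LYP-D3(BJ)/def2-SVP: H8 0.08, 0.05, 0.12; C8 0.31, 0.46, 0.50; N2 -0.42, -0.58, -0.36; C7 0.19, 0.17, -0.03.

N2 is the imine nitrogen, which carries one hydrogen and is doubly bonded to the ring carbon in the drawing; N2 is more negative at the transition state than at either end of the path: by 0.16 e than at the reactant end, by 0.22 e than at the product end.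

C8 is the carbonyl carbon, placed between the amino group and the oxygen of the amide; among the named atoms C8 has become more positive by 0.15 e on the way to the transition state, more than any other.

For the formamide molecule counted whole, with its amino group and its oxygen included, partner A as a whole bears a net charge of +0.13 e at the transition state: it has given up that much negative charge to the other partner.

The Wiberg orders of an atom's own changing bonds, summed at the reactant end of the path, then at the transition state, then at the product end: N2 (N2-C8 and C7-N2): 1.96, 1.66, 2.12, with its lowest value at the transition state; C8 (N2-C8 and C8-H8): 0.90, 0.83, 1.11, with a value at the transition state that is neither its lowest nor its highest by as much as 0.10.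

Where a labelled atom with two or more changing bonds is more negative at the transition state than at either end of the path, the sum of these bonds' orders is lowest at the transition state, by 0.10 or more against both ends, in 95 of every 100 such atoms in the steps computed for this set as this one was, neither lowest nor highest by that much in 5, and highest in 0; N2 belongs to the 95 with the lowest sum at the transition state.

The four reacting atoms N2, C7, H8 and C8 close a ring at the transition state, and the calculation places it at a barrier of 64.8 kcal/mol in electronic energy above the separated molecules at ωB97M-V/def2-TZVP//B3LYP-D3(BJ)/def2-SVP in the gas phase.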